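The question: which bonds change in the step `C[C@@H:6](CO)[NH:7]C=O>>C/[C:6](CO)=[N:7]/C=O.[H][H]`, and how high is its barrier? Its class: steps of two public data sets, computed anew, in which bonds between the same elements form, break and change their order in the same pattern. H6-H7 has to be made, C6-H6 and N7-H7 have to be broken, and C6-N7 rises to a double bond. The step has one reactant, `C[C@@H:6](CO)[NH:7]C=O`, a formamide of an amino alcohol, and no other molecule takes part. In it C6 and N7 are joined by a single bond. C6 is a stereocentre as drawn, and it bears H6, a methyl group, a hydroxymethyl group and N7. N7 bears H7, the formyl group and C6. So the two hydrogens that leave stand on neighbouring atoms, one on carbon and one on nitrogen, and C6-N7 is the bond between those two atoms. The formyl group stays on N7, and its carbon keeps its own hydrogen, which is neither of the two named hydrogens. The hydroxymethyl group keeps all its bonds as well, and its oxygen still carries its hydrogen on the product side. No atom on either side of the reaction carries a formal charge as drawn. At the saddle point the reacting atoms H6, C6, N7 and H7 form a ring of four atoms. New in the product `C/[C:6](CO)=[N:7]/C=O` is the double bond C6-N7: C6 and N7 now bear no hydrogen, and the stereocentre at C6 is gone. The other product, `[H][H]`, is dihydrogen, made of H6 and H7. Geometries from B3LYP-D3(BJ)/def2-SVP; on them electronic energies in the gas phase, barriers from the minimum at the reactant end of the path. -0.2 kcal/mol: by so much this step's barrier moves from M06-2X/def2-TZVP, 97.6 kcal/mol, to ωB97M-V/def2-TZVP, 97.4 kcal/mol. Of its class 52 steps are computed alike: for them that move has a median of -1.1 kcal/mol, and eight of ten lie between -1.6 kcal/mol and -0.6 kcal/mol: this step lies over the upper end of that span. Add the class's median to a barrier at M06-2X/def2-TZVP: in eight of ten or more of these steps the sum lay within 0.5 kcal/mol of the barrier at ωB97M-V/def2-TZVP; on a next step of the class allow for as much. On this step itself 97.6 kcal/mol with the median added gives 96.5 kcal/mol, 0.9 kcal/mol from the 97.4 kcal/mol at ωB97M-V/def2-TZVP: outside that allowance; taken as it is, the barrier at M06-2X/def2-TZVP misses that at ωB97M-V/def2-TZVP by 0.2 kcal/mol; this step is one of the 52 steps counted.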